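`CC(C)[S@@:5](=O)[O:4][CH2:3][CH:9]=[C:8](C)C`

An isopropyl group and a double-bonded oxygen sit on sulfur S5 of the reactant, and O4 ties that sulfur to the methylene carbon C3 in this step: `CC(C)[S@@:5](=O)[O:4][CH2:3][CH:9]=[C:8](C)C>>CC(C)[S@:5](=O)([C:8](C)(C)[CH:9]=[CH2:3])=[O:4]`. As drawn, from left to right, this step is a [2,3] rearrangement of an allyl sulfinate to an allyl sulfone. Next to C3 stands C9, a carbon with one hydrogen, and C9 is double-bonded to C8, which bears two methyl groups and has no hydrogen. The reactant's sulfur holds three different groups and is drawn with a defined configuration. C8-S5 forms, joining the sulfur to the carbon with the two methyl groups, and C3-O4 breaks. In the same step C8-C9 drops to a single bond, C9-C3 rises to a double bond and O4-S5 rises to a double bond. At the saddle point the reacting atoms form a ring of five atoms: S5, O4, C3, C9 and C8. The product has a terminal vinyl group on C8, made up of C9 and C3, and its sulfur S5 carries two double-bonded oxygens, the isopropyl group and C8. The product's sulfur is drawn with a configuration mark, but only because the label on O4 sets its oxygens apart; that sulfur is not stereogenic. The barriers told here are electronic energies, all at B3LYP-D3(BJ)/def2-SVP; the zero of every barrier is the reactant at its lowest located minimum; the structures are the gas-phase ones throughout, and a solvent model is laid on them in single-point calculations. From the gas phase to a conductor-like polarizable continuum model of acetonitrile this step's barrier goes from 33.1 kcal/mol to 28.3 kcal/mol; the shift with the change of medium is -4.8 kcal/mol. Taking the 96 counted steps of the class together, eight of ten shifts lie from -4.4 kcal/mol to -2.5 kcal/mol, around a median of -3.2 kcal/mol; this step is one of the counted; it lies below that span. Should a further step of the class come up, its barrier in the gas phase less 3.2 kcal/mol stands for the one in the conductor-like model of acetonitrile, the margin being 1.2 kcal/mol, the farthest that the span runs from its median; the margin is on the shift alone, not on how true the continuum model is. Taking this step as the case, 33.1 kcal/mol less 3.2 kcal/mol is 29.9 kcal/mol, while the conductor-like model of acetonitrile gives 28.3 kcal/mol; the gap, 1.6 kcal/mol, lies outside the margin; without the 3.2 kcal/mol of the rule the gap is 4.8 kcal/mol.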